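`C[C:3]#[N+:6][CH-:1][C:9](Oc1ccccc1)=[CH2:5]>>C[C:3]1=[N:6][CH:1]=[C:9](Oc2ccccc2)[CH2:5]1`

`COC(OC)[C:9](=[CH2:5])[CH-:1][N+:6]#[C:3]C>>COC(OC)[C:9]1=[CH:1][N:6]=[C:3](C)[CH2:5]1`

Read from left to right, both reactions drawn here are of one class: each is a 1,5-electrocyclisation of a C-vinyl nitrile ylide.

What stays the same in the phenoxy member and the dimethoxymethyl member is the reacting chain. A methyl group sits on C3, and C3 is triply bonded to N6, which carries the formal plus charge. N6 is bonded to C1, the carbon with one hydrogen and the formal minus charge, and C1 is bonded to C9, which is double-bonded to the end methylene carbon C5. In both reactions the two ends of this chain meet: C3-C5 forms, and it is the one new bond. No bond breaks. The bonds along the chain shift: C3-N6 goes from triple to double as drawn, C9-C5 drops to a single bond, and C1-C9 rises to a double bond. The formal charges are gone in the products. The one group that is changed sits on C9, an atom that gains no new neighbour but is bonded directly to C5, one of the two atoms that join. In the phenoxy member, C9 carries an oxygen that leads on to a benzene ring. In the dimethoxymethyl member, C9 carries a carbon bearing one hydrogen and two methoxy groups. Each product is a five-membered ring holding one nitrogen, with the methyl group and the changed group as its two substituents.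

Both members' barriers are counted from the reactant at its lowest located minimum; one set of geometries, from B3LYP-D3(BJ)/def2-SVP, serves both levels; all barriers here are electronic energies in the gas phase; at 1.0 kcal/mol or less a gap counts as too close to call.

At B3LYP-D3(BJ)/def2-SVP, the phenoxy member has a barrier of 13.6 kcal/mol and the dimethoxymethyl member one of 13.1 kcal/mol: 0.5 kcal/mol apart, and so too close to call.

At ωB97M-V/def2-TZVP the calculation gives 11.4 kcal/mol for the phenoxy member and 10.1 kcal/mol for the dimethoxymethyl member; the gap is 1.3 kcal/mol, and the lower barrier is the dimethoxymethyl member's.

With the change of level the phenoxy member's barrier moves by -2.2 kcal/mol and the dimethoxymethyl member's by -3.0 kcal/mol; taken as the dimethoxymethyl member's barrier less the phenoxy member's, the gap is -0.5 kcal/mol at B3LYP-D3(BJ)/def2-SVP and -1.3 kcal/mol at ωB97M-V/def2-TZVP, a move of 0.8 kcal/mol.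

Across 112 counted pairs of 98 reactions in this class, 2.3 kcal/mol is the median size of a barrier's move and 0.4 kcal/mol that of a gap's; eight of ten gaps move by 0.8 kcal/mol or less; among the 57 pairs with a called gap at B3LYP-D3(BJ)/def2-SVP the order is the same at ωB97M-V/def2-TZVP for 44, the other way round for none and too close to call for 13; the count takes in this pair too.

For a further pair of this class, carry the gap over from B3LYP-D3(BJ)/def2-SVP to ωB97M-V/def2-TZVP unchanged and allow 0.8 kcal/mol, which covers eight cases of ten; a single barrier is another matter: its median move, 2.3 kcal/mol, is at least twice the gap's, 0.4 kcal/mol; the 0.8 kcal/mol comes from the spread of the gaps' moves and says nothing of the error of either level.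

Here the gap moves by 0.8 kcal/mol, which is within the allowance of 0.8 kcal/mol; the order of the two is too close to call at B3LYP-D3(BJ)/def2-SVP and called at ωB97M-V/def2-TZVP, with the dimethoxymethyl member the lower.

How often such an estimate holds was counted on some computed cases of the class; for further cases it may hold less often.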